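`C[S:4]Cc1ccccc1Cl.[CH3:8][Br:7]`

Start with the sulfur, S4. As drawn on the left, it has two carbon neighbours: a methyl group on one side and, on the other, a methylene that joins it to a six-membered benzene ring. That ring carries a chlorine on the ring carbon next to the one holding the methylene. The other molecule has two heavy atoms: C8, a methyl carbon with three hydrogens, and Br7 attached to it.

Written out, the step is `C[S:4]Cc1ccccc1Cl.[CH3:8][Br:7]>>C[S@+:4](Cc1ccccc1Cl)[CH3:8].[Br-:7]`. As drawn, from left to right, this step is a bimolecular alkylation of a sulfide by an alkyl halide to a sulfonium salt.

Reading across the arrow, S4 gains a third carbon neighbour and carries a formal positive charge on the right. That third carbon is C8, so S4-C8 forms. Br7 stands alone on the right as bromide with a formal negative charge, so C8-Br7 breaks. Both changing bonds meet at C8. The methyl group and the methylene on S4 keep their bonds, and the chlorine stays on its ring carbon. On the right, S4 therefore holds two methyl groups and the methylene. Neither the ring nor its chlorine takes part in a bond that changes. The change belongs to three atoms: S4, C8 and Br7. What the drawing leaves open is how the energy runs between the two sides, and that takes a calculation.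

What follows is electronic energy at B3LYP-D3(BJ)/ma-def2-SVP (with p functions on hydrogen) in a conductor-like polarizable continuum model of acetonitrile wherever nothing else is named, with each barrier counted from the complex of the two partners; the geometries were optimised in that medium too. The bond orders are of Wiberg's kind, in the IAO basis.

Take S4, C8 and Br7 at a point on the climb. 27% into the stretch of the path in which the bonds change, the electronic energy at B3LYP-D3(BJ)/ma-def2-SVP (with p functions on hydrogen) in a conductor-like polarizable continuum model of acetonitrile stands at 10.1 kcal/mol above the complex of the two partners; S4-C8 is 2.65 Å long (bond order 0.19), C8-Br7 is 2.25 Å long (0.75).

Where does the transition state lie? The transition state comes at 48% of the stretch of the path in which the bonds change.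

How high is the barrier? In the calculation, the climb comes to a barrier of 13.5 kcal/mol in electronic energy above the complex of the two partners at B3LYP-D3(BJ)/ma-def2-SVP (with p functions on hydrogen) in a conductor-like polarizable continuum model of acetonitrile. A second level of theory gives a barrier of 18.9 kcal/mol in electronic energy above the complex of the two partners at ωB97M-V/def2-TZVP//B3LYP-D3(BJ)/ma-def2-SVP (with p functions on hydrogen) in a conductor-like polarizable continuum model of acetonitrile.

How much of the bond change is done at the transition state? The two forming and breaking bonds have made 46% of their change in bond order at the transition state, on average: by that measure (under 40% early, over 60% late) it is central; where it lies on the way, in per cent of the stretch, is another measure. Along the path the bonds change in one stage.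

Beyond the transition state, the atoms to look at are again S4, C8 and Br7, with the bonds S4-C8 and C8-Br7 in view. 97% into the stretch of the path in which the bonds change, the electronic energy at B3LYP-D3(BJ)/ma-def2-SVP (with p functions on hydrogen) in a conductor-like polarizable continuum model of acetonitrile stands at 2.3 kcal/mol below the complex of the two partners; S4-C8 is 1.92 Å long (bond order 0.91), C8-Br7 is 2.91 Å long (0.07).

At 97% of that stretch the path is not yet at its end: the energy there lies 8.4 kcal/mol above the minimum at the product end of the path. The calculation gives a reaction energy of -10.7 kcal/mol in electronic energy between the minima at the two ends of the path at B3LYP-D3(BJ)/ma-def2-SVP (with p functions on hydrogen) in a conductor-like polarizable continuum model of acetonitrile.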